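The question is how high the barrier of this step is, and what happens to that number when the kind of energy and the level of theory change.

In the step `CCO/[C:8](=[CH:7]\CCC[CH:6]=[CH2:4])[CH:2]=[CH2:3]>>CCO[C:8]1=[CH:2][CH2:3][CH2:4][C@@H:6]2CCC[C@@H:7]21`, an ethoxy group sits on C8. C8 also carries the two-carbon arm C2 and C3, which has a methylene end at C3, and it is doubly bonded to C7. A chain of three methylene groups links C7 to C6, and C6 is doubly bonded to the methylene end C4. Two bonds form, C7-C6 and C3-C4. C7-C6 closes a five-membered ring, and C3-C4 closes a six-membered ring. C8-C2 rises to a double bond, which keeps the ethoxy group on an alkene carbon. C7-C8, C2-C3 and C6-C4 each drop to a single bond. The step drawn here, read from left to right, is an intramolecular Diels-Alder reaction. The ring fusion at the saddle point is cis.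

The forecaster reasoned that the electron-releasing ethoxy group should lower the barrier somewhat. It thought the unactivated terminal alkene would limit that gain. The forecaster expected the trade of two pi bonds for two sigma bonds to be strongly exothermic. It reasoned that closing the new five-membered ring and losing conjugation with the ethoxy oxygen would take some of this back, but it was mistaken in thinking that this conjugation is lost, since the product is still an enol ether.

The setting, unless another is named: electronic energy, ωB97M-V/def2-TZVP//B3LYP-D3(BJ)/def2-SVP, the gas phase, with a barrier measured from the reactant at its lowest located minimum. For the saddle point, the calculation gives a 28.8 kcal/mol barrier in electronic energy above the reactant at its lowest located minimum at ωB97M-V/def2-TZVP//B3LYP-D3(BJ)/def2-SVP in the gas phase. The blind forecast of 25.0 kcal/mol for the barrier in electronic energy above the reactant at its lowest located minimum at ωB97M-V/def2-TZVP//B3LYP-D3(BJ)/def2-SVP in the gas phase lies 3.8 kcal/mol under the calculated value.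

With zero-point energy, the same saddle point has a 29.8 kcal/mol barrier in electronic energy with zero-point energy above the reactant at its lowest located minimum at ωB97M-V/def2-TZVP//B3LYP-D3(BJ)/def2-SVP in the gas phase. Enthalpy gives a 28.3 kcal/mol barrier in enthalpy above the reactant at its lowest located minimum at ωB97M-V/def2-TZVP//B3LYP-D3(BJ)/def2-SVP in the gas phase. Harmonic free energy gives a 32.9 kcal/mol barrier in free energy (harmonic, 1 atm) above the reactant at its lowest located minimum at ωB97M-V/def2-TZVP//B3LYP-D3(BJ)/def2-SVP in the gas phase. The treatment of low modes after Grimme places each vibration's entropy between that of a harmonic oscillator and that of a free rotor, the softer the vibration the closer to the rotor, while zero-point energy and enthalpy stay harmonic. This treatment yields a 32.0 kcal/mol barrier in free energy (low modes after Grimme, 1 atm) above the reactant at its lowest located minimum at ωB97M-V/def2-TZVP//B3LYP-D3(BJ)/def2-SVP in the gas phase. With the other standard state, the two free energies are a 32.9 kcal/mol barrier in free energy (harmonic, 1 M) above the reactant at its lowest located minimum at ωB97M-V/def2-TZVP//B3LYP-D3(BJ)/def2-SVP in the gas phase and a 32.0 kcal/mol barrier in free energy (low modes after Grimme, 1 M) above the reactant at its lowest located minimum at ωB97M-V/def2-TZVP//B3LYP-D3(BJ)/def2-SVP in the gas phase.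

Other levels on the same geometries come next. Keeping the structures of the saddle point and of the minima on both sides as B3LYP-D3(BJ)/def2-SVP gave them, the barrier in electronic energy above the reactant at its lowest located minimum in the gas phase is 22.6 kcal/mol at B3LYP-D3(BJ)/def2-SVP, 29.5 kcal/mol at B3LYP/6-31G(d), 25.6 kcal/mol at M06-2X/6-31G(d), 26.7 kcal/mol at ωB97X-D/def2-SVP and 28.8 kcal/mol at ωB97M-V/def2-TZVP. Each of these can be set against the geometry's own level. Going from B3LYP-D3(BJ)/def2-SVP to B3LYP/6-31G(d)//B3LYP-D3(BJ)/def2-SVP, in electronic energy in the gas phase, raises the barrier, counted from the reactant at its lowest located minimum, by 6.9 kcal/mol. Going from B3LYP-D3(BJ)/def2-SVP to M06-2X/6-31G(d)//B3LYP-D3(BJ)/def2-SVP, in electronic energy in the gas phase, raises the barrier, counted from the reactant at its lowest located minimum, by 3.0 kcal/mol. Going from B3LYP-D3(BJ)/def2-SVP to ωB97X-D/def2-SVP//B3LYP-D3(BJ)/def2-SVP, in electronic energy in the gas phase, raises the barrier, counted from the reactant at its lowest located minimum, by 4.1 kcal/mol.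

The step ends in `CCOC1=CCC[C@@H]2CCC[C@H]12`. Its path shows a reaction energy that comes to -42.8 kcal/mol in electronic energy between the minima at the two ends of the path at ωB97M-V/def2-TZVP//B3LYP-D3(BJ)/def2-SVP in the gas phase. The geometry's own level shows a reaction energy that comes to -40.1 kcal/mol in electronic energy between the minima at the two ends of the path at B3LYP-D3(BJ)/def2-SVP in the gas phase. The calculation also has a reaction energy that comes to -41.8 kcal/mol in electronic energy between the reactant and the product, each at its lowest located minimum at ωB97M-V/def2-TZVP//B3LYP-D3(BJ)/def2-SVP in the gas phase. The blind forecast of -38.0 kcal/mol for the reaction energy in electronic energy between the reactant and the product, each at its lowest located minimum at ωB97M-V/def2-TZVP//B3LYP-D3(BJ)/def2-SVP in the gas phase lies 3.8 kcal/mol over the calculated value.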